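`N(c1[c:8]([F:2])[c:4](-[c:10]2[n:3]c(s[c:6]2-[c:9]2[cH:5]cnc(N)n2)CCCN)[cH:7]cc1)S(=O)(c1c(F)ccc(c1)F)=O`

A: Four rings here. A central thiazole carries an aminopyrimidine through C6-C9 and a fluorophenyl ring through C4-C10, a sulfonamide on that phenyl leads to a difluorophenyl ring, and an aminopropyl chain sits on the thiazole carbon between sulfur and N3.

`N(c1[c:8]([F:2])[c:4](-[c:10]2[n:3]c(s[c:6]2-[c:9]2[cH:5]cnc(N)n2)CCCN)[cH:7]cc1)S(=O)(c1c(F)ccc(c1)F)=O`

B: And what moves?

A: The fluorophenyl ring, on C4-C10. What happens here is a rotation around the bond that joins two aromatic rings, through the flat form.

B: Where do the geometries come from?

A: The source of both energies and geometries is a neural network potential named OrbMol v2.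

B: Which atoms flank that bond?

A: Around C4-C10, C8 bears a fluorine, C7 bears a hydrogen, C6 bears an aryl ring and N3 is bare. Going through the plane brings C8 past N3 and C7 past C6.

B: The forecaster, shown only the drawing and the motion, pictured a crowded pair of neighbouring aryl rings on the thiazole. The forecaster judged that the pyrimidine would lie near the thiazole plane, held by a contact between its ring nitrogen and the sulfur, and that the phenyl ring would turn well out of the plane yet stop short of perpendicular. The forecaster reasoned that passage through the plane would worsen two contacts together, with H7 driven toward C9 as the main penalty and F2 meeting N3 at a mild electrostatic cost. The forecaster allowed that the pyrimidine could turn away to relieve the first contact, at the price of its own conjugation and sulfur contact, while regained conjugation between phenyl and thiazole would repay only part of the cost. The forecaster dismissed the sulfonamide arm as too remote to matter much. The forecaster settled on a moderate barrier, above that of a simple biaryl with one fluorine beside the axis yet far from locked.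

A: Now the calculation. The twist about C4-C10 goes from about 70° in the form it leaves to 1° in the transition state and to about 45° in the form it reaches. The forecast of 55° for the twist at the start was about 15° too narrow.

B: What does the transition state look like?

A: The torsion C8-C4-C10-C6 is -178° at the saddle point. On the edge where C8 faces N3, the closest contact at the saddle point is F2···N3 at 2.61 Å. At the transition state, where C7 meets C6, H7···C9 is down to 2.34 Å. C6-C9 turns as well on the way. C4-C10 is 1.48 Å at all three points.

B: What was the model trained to copy?

A: The potential mimics ωB97M-V with def2-TZVPD.

B: And the energies?

A: Numbers mean gas-phase electronic energy, counted from the starting form. The path crosses a saddle point 8.2 kcal/mol above the start. A single initial conformer lies behind the barrier.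

B: The forecast of 7.0 kcal/mol for the barrier ended up 1.2 kcal/mol too low. And the two ends?

A: The end minus the start is 0.8 kcal/mol, too little to call one the lower.

B: Did that cover every route through the plane?

A: A second flat form, C8 beside C6, was left out.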